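`CC[C:1](C)=[N+:6]=[N-:8].COC(=O)[CH:9]=[CH2:7]`

The five atoms in which everything happens are C1, N6 and N8 of the diazo compound `CC[C:1](C)=[N+:6]=[N-:8]` and C7 and C9 of the acrylate `COC(=O)[CH:9]=[CH2:7]`. In the first partner C1 carries an ethyl and a methyl group and is drawn with a double bond to N6, which bears a formal positive charge; the terminal N8 bears the formal negative one. In the second partner C9 carries the methyl ester group and C7 is the unsubstituted methylene end of the alkene. The product `CC[C@:1]1(C)[N:6]=[N:8][CH2:7][C@@H:9]1C(=O)OC` is a five-membered ring with two adjacent nitrogen atoms. Reading reactants against product gives the list of changes. C1-C9 forms and N8-C7 forms, so the substituted carbon of the diazo unit is joined to the ester-bearing carbon, and the terminal nitrogen to the methylene end. C1-N6 drops to a single bond, and C9-C7 drops to a single bond as well. The bond from N6 to N8 stays drawn as a double bond on both sides of the equation. At the saddle point the reacting atoms form a ring of five atoms, and the acrylate is s-trans there.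

The drawn structures leave several matters open. Does the ring close in one pass, or does the path rest somewhere on the way? Where on the path does the energy peak, and how high? How long are the two new bonds at given points of the path?

Two conventions are needed to follow the path. On energies, barriers are counted from the complex of the two partners; unless something else is named they are given in electronic energy, in the gas phase, at B3LYP-D3(BJ)/def2-SVP. On the electronic descriptors, the bond orders are of Wiberg's kind, in the IAO basis and the charges are IAO charges.

The place to begin is the reactant end, with attention to the two contacts that will become bonds: 3% into the stretch of the path in which the bonds change, the electronic energy at B3LYP-D3(BJ)/def2-SVP in the gas phase stands at 3.6 kcal/mol above the complex of the two partners; C1-C9 is 2.73 Å long (bond order 0.06), N8-C7 is 2.57 Å long (0.09).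

As to the form of the profile, the path has a single stage. The next thing to locate is the saddle point, and here the transition state comes at 43% of the stretch of the path in which the bonds change; judged by how far the bond changes have come, the transition state is early. For the height of that point the calculation finds a barrier of 11.0 kcal/mol in electronic energy above the complex of the two partners at B3LYP-D3(BJ)/def2-SVP in the gas phase. A single-point evaluation on the same geometries returns a barrier of 12.1 kcal/mol in electronic energy above the complex of the two partners at ωB97M-V/def2-TZVP//B3LYP-D3(BJ)/def2-SVP in the gas phase.

How far along the path is each new bond when its change reaches the midpoint? For the carbon-carbon contact, C1-C9 is half changed at 58% of the stretch of the path in which the bonds change; for the nitrogen-carbon contact, N8-C7 is half changed at 53% of that stretch. These two positions are what the calculation offers on that matter, and this discussion adds no reading to them.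

What remains is the product side of the saddle point, where the same two distances and their bond orders are again the quantities to inspect, along with the energy relative to the starting complex: 76% into the stretch of the path in which the bonds change, the electronic energy at B3LYP-D3(BJ)/def2-SVP in the gas phase stands at 1.6 kcal/mol below the complex of the two partners; C1-C9 is 1.99 Å long (bond order 0.68), N8-C7 is 1.75 Å long (0.79).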